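A: Take the step as drawn, `CS[C:4](=[S:5])[O:2][CH2:7]/[CH:3]=[CH:6]/C(=O)C(F)(F)F>>CS[C:4]([S:5][C@@H:6](C(=O)C(F)(F)F)[CH:3]=[CH2:7])=[O:2]`. C4 carries a methylthio group, O2 and, by a double bond, S5. O2 links C4 to the methylene end C7, C7 is joined to C3, and C3 is double-bonded to C6. C6 carries the carbonyl group that ends in the trifluoromethyl group.

B: Which bonds must change to reach the right-hand side?

A: S5-C6 forms and O2-C7 breaks. In the drawing, C4-O2 rises to a double bond and S5-C4 drops to a single bond. C7-C3 rises to a double bond and C3-C6 drops to a single bond.

B: What class of step is that?

A: The step drawn here, read from left to right, is a [3,3] rearrangement of an O-allylic thiono compound to the S-allylic thiolo compound, drawn as one step.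

B: Where do the structures of the calculation come from?

A: The saddle point and the minima on both sides were optimised at B3LYP-D3(BJ)/def2-SVP in the gas phase. At the saddle point the reacting atoms form a ring of six atoms, in the boat shape. ωB97X-D/6-311+G(d,p) and ωB97X-D/def2-TZVP enter as single points on those same structures.

B: Then two things stay open. How far does the barrier differ at each of those two levels, and how high is it at each of the three?

A: Here the level is B3LYP-D3(BJ)/def2-SVP in the gas phase, energies are told in electronic energy and a barrier is measured from the reactant at its lowest located minimum, save where something else is named. Take the first of the two single-point levels. Going from B3LYP-D3(BJ)/def2-SVP to ωB97X-D/6-311+G(d,p)//B3LYP-D3(BJ)/def2-SVP, in electronic energy in the gas phase, raises the barrier, counted from the reactant at its lowest located minimum, by 7.0 kcal/mol.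

B: And the second?

A: Going from B3LYP-D3(BJ)/def2-SVP to ωB97X-D/def2-TZVP//B3LYP-D3(BJ)/def2-SVP, in electronic energy in the gas phase, raises the barrier, counted from the reactant at its lowest located minimum, by 8.5 kcal/mol.

B: What are the barriers themselves?

A: Keeping the structures of the saddle point and of the minima on both sides as B3LYP-D3(BJ)/def2-SVP gave them, the barrier in electronic energy above the reactant at its lowest located minimum in the gas phase is 27.2 kcal/mol at B3LYP-D3(BJ)/def2-SVP, 34.2 kcal/mol at ωB97X-D/6-311+G(d,p) and 35.7 kcal/mol at ωB97X-D/def2-TZVP.

B: Now the other end of the path. What energy separates the two sides of the step at these levels?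

A: The step comes with a reaction energy of -7.0 kcal/mol between the reactant and the product, each at its lowest located minimum, in electronic energy at B3LYP-D3(BJ)/def2-SVP in the gas phase. Next comes a reaction energy of -8.5 kcal/mol between the reactant and the product, each at its lowest located minimum, in electronic energy at ωB97X-D/6-311+G(d,p)//B3LYP-D3(BJ)/def2-SVP in the gas phase. Then comes a reaction energy of -8.3 kcal/mol between the reactant and the product, each at its lowest located minimum, in electronic energy at ωB97X-D/def2-TZVP//B3LYP-D3(BJ)/def2-SVP in the gas phase.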